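Bonds to make and break, reading `C[CH:9]=[N+:4]=[N-:8].CC(C)N(C)[C:6]#[N:3]>>CC(C)N(C)[C:6]1=[N:3][N:8]=[N:4][C@@H:9]1C`: C9-C6 and N8-N3 form, nothing is drawn as breaking outright, C9-N4 drops to a single bond, and C6-N3 drops from triple to double.

As drawn, from left to right, this step is a 1,3-dipolar cycloaddition of a diazo compound to a nitrile.

Note to self on the starting structures. The diazo molecule is a three-atom chain: C9 carries a methyl group and one hydrogen and is double-bonded to N4; N4 bears the formal plus charge and is double-bonded to the terminal N8, which bears the formal minus charge. The nitrile molecule has C6 triple-bonded to the terminal N3. C6 has one further substituent, an amine nitrogen carrying a methyl group and an isopropyl group, with no hydrogen on it.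

New in the product is a five-membered ring of C6, N3, N8, N4 and C9. C9 is now a stereocentre, with hydrogen, methyl, N4 and C6 on it. C6 holds the amine nitrogen, C9 and a double bond to N3. N8 holds N3 and a double bond to N4, and the formal charges on N4 and N8 are gone.

B3LYP-D3(BJ)/def2-SVP, gas phase, for energies, geometries and harmonic frequencies alike; in this class two molecules meet at the saddle point, and both barriers count from the separated molecules.

Zero-point energy is what a molecule's vibrations keep at absolute zero; a barrier takes in its change from starting point to saddle point.

In electronic energy the barrier is 16.7 kcal/mol, with zero-point energy 18.2 kcal/mol: this step's correction comes to +1.5 kcal/mol.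

55 steps of the class are counted: their median correction is +1.4 kcal/mol, and four of five run from +0.9 kcal/mol to +1.8 kcal/mol; this step's correction lies inside that range.

On a further step of the class add 1.4 kcal/mol to the electronic barrier and keep a margin of 0.5 kcal/mol: that held in at least four of five counted steps.

This step's own sum, 18.1 kcal/mol, misses the computed 18.2 kcal/mol by 0.1 kcal/mol: inside the margin.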